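`C[CH:2]([C:3]#N)[CH2:1][CH:7]=O`

Three bonds carry this step: C7-C3 forms, while C2-C3 breaks and C1-C7 breaks. The starting molecule `C[CH:2]([C:3]#N)[CH2:1][CH:7]=O` is a chain in which C2 bears a methyl group and the cyano group, whose carbon is C3, and in which the methylene carbon C1 links C2 to the aldehyde carbon C7. Cutting the chain on both sides of the C2-C1 unit sets free two fragments. C2 and C1 keep the methyl group and leave as the alkene `C[CH:2]=[CH2:1]`; in the drawn structures C2-C1 rises to a double bond. The cyano carbon C3 and the aldehyde carbon C7, each detached from its former neighbour, are joined to one another in `N#[C:3][CH:7]=O`. The four atoms C1, C2, C3 and C7 are the only ones whose bonding changes, and at the saddle point the reacting atoms form a ring of four atoms.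

The saddle point and the minima on both sides of it were optimised at B3LYP-D3(BJ)/def2-SVP, and every other level is a single point on those geometries. Two questions are then open. How high is the barrier for exchanging two carbon-carbon single bonds for one new single bond and one alkene? How far does the number differ from one level to another? For the energies a convention is needed: what follows is electronic energy at B3LYP-D3(BJ)/def2-SVP in the gas phase wherever nothing else is named, with each barrier counted from the minimum at the reactant end of the path. For this fragmentation the calculation finds a 77.3 kcal/mol barrier in electronic energy above the minimum at the reactant end of the path at B3LYP-D3(BJ)/def2-SVP in the gas phase. The products are reached with a reaction energy of 30.5 kcal/mol in electronic energy between the minima at the two ends of the path at B3LYP-D3(BJ)/def2-SVP in the gas phase.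

The neighbouring level in name is the one that omits the dispersion term, and the single points there yield a 77.9 kcal/mol barrier in electronic energy above the minimum at the reactant end of the path at B3LYP/def2-SVP//B3LYP-D3(BJ)/def2-SVP in the gas phase. The accompanying value for the products is a reaction energy of 29.6 kcal/mol in electronic energy between the minima at the two ends of the path at B3LYP/def2-SVP//B3LYP-D3(BJ)/def2-SVP in the gas phase. As for the term itself, at B3LYP-D3(BJ)/def2-SVP, in electronic energy, the D3(BJ) dispersion term moves the barrier, counted from the minimum at the reactant end of the path, by 0.6 kcal/mol, which counts as about the same.

Next comes M06-2X/def2-TZVP, where the same fragmentation has a 79.9 kcal/mol barrier in electronic energy above the minimum at the reactant end of the path at M06-2X/def2-TZVP//B3LYP-D3(BJ)/def2-SVP in the gas phase. Between the end points it shows a reaction energy of 31.7 kcal/mol in electronic energy between the minima at the two ends of the path at M06-2X/def2-TZVP//B3LYP-D3(BJ)/def2-SVP in the gas phase. Set against the geometry's own level, in electronic energy in the gas phase, the change from B3LYP-D3(BJ)/def2-SVP to M06-2X/def2-TZVP//B3LYP-D3(BJ)/def2-SVP raises the barrier, counted from the minimum at the reactant end of the path, by 2.6 kcal/mol.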